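`C/[C:7]([CH3:8])=[CH:1]/[CH:9]=[N:5]/c1ccc(C#N)cc1>>C[C:7](=[CH2:8])/[CH:1]=[CH:9]\[NH:5]c1ccc(C#N)cc1`

`C/[C:7]([CH3:8])=[CH:1]/[CH:9]=[N:5]/C1CC1>>C[C:7](=[CH2:8])/[CH:1]=[CH:9]\[NH:5]C1CC1`

The two reactions drawn here belong to one class: read from left to right, each is a [1,5] sigmatropic shift of hydrogen from a methyl group, cis to the imine carbon and facing the lone pair of nitrogen, to the nitrogen of a 1-azadiene, giving a dienamine.

The 4-cyanophenyl member and the cyclopropyl member share the same chain of atoms, C7, C1, C9 and N5, with a double bond between C7 and C1, a single bond between C1 and C9, and a double bond between C9 and N5. C7 carries two methyl groups; the carbon of one of them is C8, which holds the hydrogen H8. In both reactions the H8-C8 bond breaks and the H8-N5 bond forms. Along the chain, C8-C7 rises to a double bond, C7-C1 drops to a single bond, C1-C9 rises to a double bond and C9-N5 drops to a single bond. The second methyl group on C7 stays a methyl group in the product as drawn. The two reactions differ in one group alone, the substituent on N5, the atom at which the new bond to H8 forms. The 4-cyanophenyl member carries there a phenyl ring with a cyano group at its para position. The cyclopropyl member carries a three-membered carbon ring. Each product is a dienamine in which C8 is a methylene end and N5, now bearing the former H8, is a secondary amine nitrogen.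

A barrier means, for both members, the height above the reactant at its lowest located minimum; all barriers here come from one level, B3LYP-D3(BJ)/def2-SVP, in the gas phase; which barrier is the lower is said only for gaps over 1.0 kcal/mol; one set of geometries, from B3LYP-D3(BJ)/def2-SVP, serves both kinds of energy, and the harmonic frequencies come from there too; to get the zero-point-corrected energy, the harmonic vibrations' zero-point energy is added to the electronic energy.

In electronic energy, the 4-cyanophenyl member has a barrier of 24.9 kcal/mol and the cyclopropyl member one of 28.6 kcal/mol: the two lie 3.7 kcal/mol apart, and the 4-cyanophenyl member has the lower barrier.

In the zero-point-corrected energy the calculation gives 22.1 kcal/mol for the 4-cyanophenyl member and 25.9 kcal/mol for the cyclopropyl member: the 4-cyanophenyl member has the lower one, by 3.8 kcal/mol.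

Going from electronic energy to the zero-point-corrected energy, the barrier of the 4-cyanophenyl member moves by -2.8 kcal/mol, that of the cyclopropyl member by -2.7 kcal/mol; the gap between the two, counted as the cyclopropyl member's barrier less the 4-cyanophenyl member's, changes from +3.7 kcal/mol to +3.8 kcal/mol, by 0.1 kcal/mol.

Among 59 counted pairs that 47 reactions of the class form, a barrier's move has a median size of 2.8 kcal/mol, a gap's move one of 0.1 kcal/mol, and eight of ten gaps move by no more than 0.2 kcal/mol; the order that is called in electronic energy, in 44 pairs, stands in the zero-point-corrected energy in 43, is turned round in none and is too close to call in 1; this pair is among those counted.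

With a further pair of the class in view, the gap in the zero-point-corrected energy is usually found within 0.2 kcal/mol of the gap in electronic energy; against a gap's 0.1 kcal/mol, a barrier's own median move is 2.8 kcal/mol: twice as much or more; what is counted is how the change of the kind of energy carries through a pair, not the error of the harmonic treatment.

This pair's own move of the gap, 0.1 kcal/mol, lies within the 0.2 kcal/mol of eight in ten; and the order stands: the lower barrier is the 4-cyanophenyl member's in electronic energy and in the zero-point-corrected energy.

How often such an estimate holds was counted on some computed cases of the class; for further cases it may hold less often.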